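Take the bonds that have to be made and broken in `Br/[CH:1]=[CH:4]/[CH:6]=[CH2:3].Brc1ccc(C[CH:9]=[O:7])cc1>>Brc1ccc(C[C@@H:9]2[C@H:1](Br)[CH:4]=[CH:6][CH2:3][O:7]2)cc1`. C1-C9 forms and C3-O7 forms, so the two molecules are tied together at both ends of the diene chain. No bond is drawn as breaking outright. Instead, C1-C4 drops to a single bond, C6-C3 drops to a single bond, and C9-O7 drops to a single bond. C4-C6 rises to a double bond. In the product, C1, C4, C6, C3, O7 and C9 make a six-membered ring with one oxygen in it; the bromine stays on C1, and the bromophenylmethyl arm stays on C9. As drawn, from left to right, this step is a hetero-Diels-Alder reaction of a diene with a heterodienophile.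

The structures all come from one optimisation at B3LYP-D3(BJ)/def2-SVP, which covers the saddle point and the minima on both sides. At that saddle point the reacting atoms form a ring of six atoms, and the shape is endo. Every other level here is a single point on those same structures. Anyone planning around a quoted barrier has practical questions to ask. How much of the figure for this step belongs to the level chosen? What does a change of basis set do to it? What does a change of both functional and basis set do to it? Unless the sentence names something else, read every energy as electronic energy at B3LYP-D3(BJ)/def2-SVP in the gas phase and every barrier as measured from the separated molecules.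

Start with the level that keeps the functional and swaps the basis set. Going from B3LYP-D3(BJ)/def2-SVP to B3LYP-D3(BJ)/6-31G(d)//B3LYP-D3(BJ)/def2-SVP, in electronic energy in the gas phase, moves the barrier, counted from the separated molecules, by 0.8 kcal/mol: the two values count as about the same.

Next comes the level that changes both functional and basis set. Going from B3LYP-D3(BJ)/def2-SVP to PBE0-D3(BJ)/def2-TZVP//B3LYP-D3(BJ)/def2-SVP, in electronic energy in the gas phase, raises the barrier, counted from the separated molecules, by 2.4 kcal/mol.

So how high is the barrier itself, level by level? One set of structures, the saddle point and the minima on both sides as optimised at B3LYP-D3(BJ)/def2-SVP, gives a barrier in electronic energy above the separated molecules in the gas phase of 15.9 kcal/mol at B3LYP-D3(BJ)/def2-SVP, 15.1 kcal/mol at B3LYP-D3(BJ)/6-31G(d) and 18.3 kcal/mol at PBE0-D3(BJ)/def2-TZVP.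

That leaves the far end of the path, the product against the two starting molecules. At the level of the optimisation, the calculation has a -30.3 kcal/mol reaction energy between the separate, relaxed molecules of the two sides, in electronic energy at B3LYP-D3(BJ)/def2-SVP in the gas phase. With the swapped basis set, the entry is a -31.0 kcal/mol reaction energy between the separate, relaxed molecules of the two sides, in electronic energy at B3LYP-D3(BJ)/6-31G(d)//B3LYP-D3(BJ)/def2-SVP in the gas phase. The remaining level gives a -33.2 kcal/mol reaction energy between the separate, relaxed molecules of the two sides, in electronic energy at PBE0-D3(BJ)/def2-TZVP//B3LYP-D3(BJ)/def2-SVP in the gas phase.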